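The forecaster could see the two drawn structures, the bonds that change, the boat shape of the path in question, and the level and medium; it saw no energy, no length and no bond order. The reactant `[CH2:6]=[CH:2][CH2:7][O:1][c:4]1cc[cH:8][cH:11][c:5]1[N+](=O)[O-]` is an allyl ether of a benzene ring that carries a nitro group next to the ether carbon C4. In the product `[CH2:7]=[CH:2][CH2:6][C@:5]1([N+](=O)[O-])[CH:11]=[CH:8]C=C[C:4]1=[O:1]` the allyl group stands on C5, the very carbon that bears the nitro group, and C4 has become a carbonyl carbon. As drawn, O1-C7 breaks and C5-C6 forms. The atoms O1, C4, C5, C6, C2 and C7 make up the ring of six in which this happens, while C8 and C11 lie outside it.

The forecaster reasoned that the allyl group migrates from oxygen to carbon in a single pericyclic event. It reasoned that the boat arrangement should cost more than the chair alternative. The forecaster argued that the nitro group on C5 would stand in the way of the incoming allyl end, and that it would make C5 a poorer partner for that end. The forecaster thought that giving up the benzene ring should cost energy, and that this should push the saddle point somewhat toward the product. The barrier was therefore expected to lie above that of the plain allyl phenyl ether. For the geometry the forecaster pictured a stretched carbon-oxygen bond beside a still longer carbon-carbon contact. With the carbonyl group on C4 expected to be partly developed, the forecaster judged the saddle point to be central.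

The geometry comes first. The optimised saddle point, characterised by a single imaginary frequency of 312i cm-1, has C5-C6 at 2.27 Å at the transition state. On this contact, the forecast of 2.25 Å for C5-C6 came out 0.02 Å too short, which counts as a hit. The ether bond starts as O1-C7 at 1.44 Å at the reactant end of the path, and the saddle point shows O1-C7 at 2.30 Å at the transition state. The forecast of 1.98 Å for O1-C7 came out 0.32 Å too short.

How far have the two bonds come by then? A convention is needed here: charges are IAO charges and bond orders are Wiberg bond orders in the IAO basis, at B3LYP-D3(BJ)/def2-SVP. In these terms O1-C7 has covered 80% of the way to its product bond order at the transition state, and C5-C6 has covered 36% of the way to its product bond order. The bond orders of the remaining ring bonds include C4-O1 with a bond order of 1.55 and C5-C4 with a bond order of 1.10. Oxygen carries a charge of -0.32 e on O1 at the reactant end of the path and a charge of -0.43 e on O1 at the transition state. Averaged over the pair, the two forming and breaking bonds have made 58% of their change in bond order on average. As to where the saddle point lies, the blind forecast that the transition state would be central holds: the saddle point is central.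

What remains is the height of the climb. For the energies, barriers are counted from the minimum at the reactant end of the path; unless something else is named they are given in electronic energy, in the gas phase, at M06-2X/def2-TZVP//B3LYP-D3(BJ)/def2-SVP. Between its two ends the step has a 12.6 kcal/mol reaction energy in electronic energy between the minima at the two ends of the path at M06-2X/def2-TZVP//B3LYP-D3(BJ)/def2-SVP in the gas phase. The calculation finds a 44.2 kcal/mol barrier in electronic energy above the minimum at the reactant end of the path at M06-2X/def2-TZVP//B3LYP-D3(BJ)/def2-SVP in the gas phase. Set against this value, the blind forecast of 38.0 kcal/mol for the barrier in electronic energy above the minimum at the reactant end of the path at M06-2X/def2-TZVP//B3LYP-D3(BJ)/def2-SVP in the gas phase came out 6.2 kcal/mol too low. The path computed for this step runs through the boat saddle point, though the chair is lower in energy.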